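Let us start with what you can read straight off the drawing: `C[C:2]#[N+:5][O-:3].O=[N+]([O-])/[CH:1]=[CH:4]/C(F)(F)F>>C[C:2]1=[N:5][O:3][C@H:4](C(F)(F)F)[C@H:1]1[N+](=O)[O-]`. Take the left-hand molecule. A methyl group sits on C2, C2 is triple-bonded to N5, and N5 carries O3, with a formal plus charge on N5 and a formal minus charge on O3. Now the second molecule. C1 and C4 share a double bond, each of them carries one hydrogen, C1 bears a nitro group and C4 bears a trifluoromethyl group. Those two groups stand on opposite sides of the double bond as drawn.

What does the right-hand side tell you? It shows a five-membered ring, running C2, N5, O3, C4, C1 and back to C2. How many ring atoms come from each molecule? Three come from the first, C2, N5 and O3, and two from the second, C1 and C4. Which end of the double bond meets which end of the three-atom unit? Read the labels: C2 is now bound to C1, and O3 is bound to C4. So the carbon with the methyl group stands next to the carbon with the nitro group, and the ring oxygen stands next to the carbon with the trifluoromethyl group. Both substituents stay outside the ring, and C1 and C4 are stereocentres in the product as drawn. The formal charges on N5 and O3 are gone there, while the nitro group keeps its own. How many new bonds are there? Two: C2-C1 and O3-C4 form in the same step. At the saddle point the five reacting atoms form a ring of five atoms. So how high is this saddle point?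

No structure was relaxed in a solvent: each number there rests on single points at the gas-phase geometries and is set against the gas phase; energies are electronic, at B3LYP-D3(BJ)/def2-SVP, the barrier counted from the complex of the two partners; 0.5 kcal/mol or less counts as about the same. For this step the calculation finds a barrier of 11.6 kcal/mol in the gas phase. In the conductor-like model acetonitrile lowers the barrier by 0.5 kcal/mol and toluene lowers it by 0.3 kcal/mol: both count as about the same as in the gas phase. In SMD acetonitrile lowers the barrier by 0.4 kcal/mol and toluene raises it by 0.2 kcal/mol: both count as about the same as in the gas phase. The conductor-like model and SMD lie within 0.5 kcal/mol of each other in the barrier, for each solvent. Charges are IAO charges. The labelled atoms are the two alkene carbons C1 and C4 of one molecule and the carbon C2, the nitrogen N5 and the oxygen O3 of the other; at them C2-C1 and O3-C4 form, C1-C4 drops to a single bond and C2-N5 drops to a double bond. The labelled atoms bear about as much charge, whatever its sign, at the transition state as at the reactant end of the path. Of every 100 steps computed alike whose labelled atoms bear about as much charge, signs aside, at the transition state, acetonitrile in the conductor-like model lowers the barrier in 51, leaves it about the same in 33 and raises it in 16: this step is one of the 33 with about the same barrier; in SMD acetonitrile leaves this step's barrier about the same.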